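`N[C:2]1(C=O)[N:8]=[N:3][C-:6]=[NH+:7]1`

Notes to self on a ring opening. The atoms that matter are C2, N8, N3, C6 and N7, and at the saddle point these five reacting atoms form a ring. The whole step with labels: `N[C:2]1(C=O)[N:8]=[N:3][C-:6]=[NH+:7]1>>N/[C:2](C=O)=[N:8]/[N:3]=[C:6]=[NH:7]`.

Reading the reactant `N[C:2]1(C=O)[N:8]=[N:3][C-:6]=[NH+:7]1` as drawn: C2 carries an amino group and a formyl group and is bonded to both N8 and N7. N8 is double-bonded to N3, N3 is single-bonded to C6, and C6 is double-bonded to N7. C6 has the formal negative charge, N7 the formal positive charge and one hydrogen.

Reading the product `N/[C:2](C=O)=[N:8]/[N:3]=[C:6]=[NH:7]`: an open chain, no formal charges left. N7-C2 breaks, and that is the only bond lost; none is made. The other changes are shuffles of bond order along the chain. C2-N8 rises to a double bond. N8-N3 drops to a single bond. C6-N3 rises to a double bond. C6 ends up doubly bonded to the nitrogens on both sides of it, and N7 keeps its hydrogen at the chain end. The amino and formyl groups stay on C2 and take no part.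

The saddle point and the minima on both sides of it were optimised at B3LYP-D3(BJ)/def2-SVP. Every other level below is a single point on those geometries.

Questions to keep in mind. How high is the barrier for cutting one ring bond? How much energy does the opening set free? And how much do both numbers move when the level is changed?

Convention for the energies: what follows is electronic energy at B3LYP-D3(BJ)/def2-SVP in the gas phase wherever nothing else is named, with each barrier counted from the minimum at the reactant end of the path. For the geometry's own level I note a barrier of 9.2 kcal/mol in electronic energy above the minimum at the reactant end of the path at B3LYP-D3(BJ)/def2-SVP in the gas phase. The opening comes with a -46.6 kcal/mol reaction energy in electronic energy between the minima at the two ends of the path at B3LYP-D3(BJ)/def2-SVP in the gas phase.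

Next level, the same name minus the dispersion term: in electronic energy in the gas phase, the change from B3LYP-D3(BJ)/def2-SVP to B3LYP/def2-SVP//B3LYP-D3(BJ)/def2-SVP moves the barrier, counted from the minimum at the reactant end of the path, by 0.1 kcal/mol, which counts as about the same. The reaction energy there is a -48.7 kcal/mol reaction energy in electronic energy between the minima at the two ends of the path at B3LYP/def2-SVP//B3LYP-D3(BJ)/def2-SVP in the gas phase.

Then the third level: in electronic energy in the gas phase, the change from B3LYP-D3(BJ)/def2-SVP to M06-2X/def2-TZVP//B3LYP-D3(BJ)/def2-SVP raises the barrier, counted from the minimum at the reactant end of the path, by 7.4 kcal/mol. Its single points yield a -40.2 kcal/mol reaction energy in electronic energy between the minima at the two ends of the path at M06-2X/def2-TZVP//B3LYP-D3(BJ)/def2-SVP in the gas phase.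

Then the fourth: in electronic energy in the gas phase, the change from B3LYP-D3(BJ)/def2-SVP to ωB97M-V/def2-TZVP//B3LYP-D3(BJ)/def2-SVP raises the barrier, counted from the minimum at the reactant end of the path, by 8.0 kcal/mol. For the opening itself this one has a -35.8 kcal/mol reaction energy in electronic energy between the minima at the two ends of the path at ωB97M-V/def2-TZVP//B3LYP-D3(BJ)/def2-SVP in the gas phase.

All four barriers side by side, for looking up later: on the geometries optimised at B3LYP-D3(BJ)/def2-SVP, the saddle point's and those of the minima on both sides, the barrier in electronic energy above the minimum at the reactant end of the path in the gas phase comes to 9.2 kcal/mol at B3LYP-D3(BJ)/def2-SVP, 9.3 kcal/mol at B3LYP/def2-SVP, 16.6 kcal/mol at M06-2X/def2-TZVP and 17.2 kcal/mol at ωB97M-V/def2-TZVP.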